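What does this step cost: `c1(-c2nc3c(nc2-c2ccco2)cc[c:4]([cH:5]3)NC(Nc2ccc(Br)cc2)=S)occc1.[CH3:7]>>c1c(ccc(NC(N[C:4]2C=Cc3c([C@H:5]2[CH3:7])nc(-c2occc2)c(n3)-c2occc2)=S)c1)Br`? What happens here is an attack of a small carbon radical at a ring carbon of a six-membered aromatic ring. In the substrate, C5 is a ring carbon bearing one hydrogen. Its neighbours are C4 and a fusion carbon shared with the second six-membered ring, which holds two nitrogens and carries two furan rings. C4 bears the nitrogen of a thiourea chain, and the far nitrogen of that chain carries a bromophenyl group. As drawn, one bond forms, C5-C7, and none breaks. C4-C5 turns into a single bond. In the product, C5 bears a hydrogen and the methyl group, while C4, with its nitrogen, carries the unpaired electron. Two questions about geometry arise. How close do C5 and C7 stand at the transition state, and how far has the ring bond C4-C5 stretched there? The transition state shows C5-C7 of length 2.29 Å in the transition structure and C4-C5 measuring 1.39 Å at the saddle. Beside these, the reactant side has C4-C5 at 1.37 Å in the path's first minimum, and the product side has C4-C5 at 1.50 Å at the product end. The new bond comes to C5-C7 measuring 1.54 Å at the end of the path. How high, then, is the barrier? For the energies, values are gas-phase free energy (298 K, 1 atm, Grimme's treatment of low modes), counted from the isolated molecules. A neural network potential named OrbMol v2 produced energies and structures. The computation shows a barrier of 15.4 kcal/mol. And where does the step end? The two sides are separated by a reaction energy of -15.0 kcal/mol, between the separated, relaxed molecules of both sides. The path began from one starting conformer. The potential mimics ωB97M-V/def2-TZVPD. To agree with DFT on similar steps, the energy of the separated reactants was raised by four tenths of a kcal/mol.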